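Let us start with what stands on the board, `Clc1ccccc1[N:7]=[N+:1]=[N-:8]` and `CC(=O)O[CH:3]=[CH2:4]`. Along the azide chain, N7 carries the ortho-chlorophenyl ring, N1 sits in the middle with the formal positive charge, and N8 is the bare terminal nitrogen with the formal negative charge. In the alkene, C3 carries the acetoxy oxygen and one hydrogen, while C4 is a methylene end with two hydrogens.

Each end of the azide can meet each end of the double bond, so we have a fork. Either way, a ring of five atoms closes from C3, C4, N7, N1 and N8, and C3-C4 drops to a single bond, as does N1-N7. One branch, drawn in full, is `Clc1ccccc1[N:7]=[N+:1]=[N-:8].CC(=O)O[CH:3]=[CH2:4]>>CC(=O)O[C@H:3]1[N:8]=[N:1][N:7](c2ccccc2Cl)[CH2:4]1`. Here N7-C4 forms and N8-C3 forms, and we arrive at `CC(=O)O[C@@H:3]1[CH2:4][N:7](c2ccccc2Cl)[N:1]=[N:8]1`. We name this the substituted carbon at terminal nitrogen path. On the other branch, N7-C3 forms and N8-C4 forms, and we arrive at `CC(=O)O[C@H:3]1[CH2:4][N:8]=[N:1][N:7]1c1ccccc1Cl`. This one is the substituted carbon at substituted nitrogen path. The aryl nitrogen N7 is bonded to the methylene carbon C4 in one ring and to the acetoxy carbon C3 in the other.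

The forecaster reasoned that the acetoxy group on C3 would push lone-pair density into the double bond. It reasoned that C4 would carry the largest share of the highest occupied orbital of the alkene. The forecaster thought that the chlorophenyl group would lower the empty orbital of the azide, and it reasoned that the largest coefficient of that orbital would sit on N8. The forecaster expected that the best match would pair C4 with N8 and leave C3 to bond with N7. The forecaster argued that the other path would mismatch the coefficients at both new bonds. The forecaster expected that the substituted carbon at substituted nitrogen path would have the lower barrier, and it guessed a value for the gap between the two barriers.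

Unless something else is named, an energy here is an electronic energy at ωB97M-V/def2-TZVP on geometries from B3LYP-D3(BJ)/def2-SVP in the gas phase and a barrier is counted from the separated molecules. The blind forecast that the substituted carbon at substituted nitrogen path would have the lower barrier holds: the barrier in electronic energy above the separated molecules at ωB97M-V/def2-TZVP//B3LYP-D3(BJ)/def2-SVP in the gas phase on the substituted carbon at terminal nitrogen path, 20.6 kcal/mol, is higher than that on the substituted carbon at substituted nitrogen path, 15.1 kcal/mol. As to the size of the gap, the blind forecast of 2.5 kcal/mol for the gap by which the substituted carbon at substituted nitrogen path would lie below the other, both barriers taken in electronic energy above the separated molecules at ωB97M-V/def2-TZVP//B3LYP-D3(BJ)/def2-SVP in the gas phase, came out 3.0 kcal/mol too small.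

Now to the two saddle points, where the reacting atoms form a ring of five atoms on each path. We begin with the two new bonds of the branch that joins C3 to N8. N7-C4 at the transition state of the substituted carbon at terminal nitrogen path, 2.10 Å, and N8-C3, 2.10 Å, are about the same. Turning to the other branch, N7-C3 at the transition state of the substituted carbon at substituted nitrogen path, 2.18 Å, is longer than N8-C4, 2.07 Å.

Where does that leave the two branches? The substituted carbon at substituted nitrogen path is favoured over the substituted carbon at terminal nitrogen path, of the paths computed. In numbers, the barrier in electronic energy above the separated molecules at ωB97M-V/def2-TZVP//B3LYP-D3(BJ)/def2-SVP in the gas phase of the substituted carbon at substituted nitrogen path lies 5.5 kcal/mol below that of the substituted carbon at terminal nitrogen path.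

What sets the two saddle points apart? We ask how far the new bonds have come. Bond orders are Wiberg bond orders in the IAO basis, at B3LYP-D3(BJ)/def2-SVP. The mean share of their change in bond order that the two forming bonds have made at the transition state of the substituted carbon at terminal nitrogen path, 38%, and that at the transition state of the substituted carbon at substituted nitrogen path, 36%, are about the same. How evenly do the two new bonds form on each branch? The synchronicity at the transition state of the substituted carbon at terminal nitrogen path, 0.98, is larger than that at the transition state of the substituted carbon at substituted nitrogen path, 0.84. And the position along the path? The transition state is early in both paths.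

Now the far side of the saddle points, the two rings themselves: in the calculation, the reaction energy in electronic energy between the separate, relaxed molecules of the two sides at ωB97M-V/def2-TZVP//B3LYP-D3(BJ)/def2-SVP in the gas phase on the substituted carbon at substituted nitrogen path, -36.9 kcal/mol, is lower than that on the substituted carbon at terminal nitrogen path, -31.9 kcal/mol. We close with the energies on the geometry method itself, where the barrier in electronic energy above the separated molecules at B3LYP-D3(BJ)/def2-SVP in the gas phase on the substituted carbon at terminal nitrogen path, 15.0 kcal/mol, is higher than that on the substituted carbon at substituted nitrogen path, 9.3 kcal/mol.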